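`C[N+:3]([B-:6](F)(F)[CH2:7][C:4](c1ccc(Br)cc1)=[CH2:8])=[CH2:5]>>C[N:3]([B:6](F)F)[CH2:5][CH2:8][C:4](c1ccc(Br)cc1)=[CH2:7]`

`C[N+:3]([B-:6](F)(F)[CH2:7][C:4](c1cccc(C#N)c1)=[CH2:8])=[CH2:5]>>C[N:3]([B:6](F)F)[CH2:5][CH2:8][C:4](c1cccc(C#N)c1)=[CH2:7]`

As drawn, from left to right, either reaction is a transfer of the allyl group from boron to the imine carbon within the adduct of an allylborane with an imine, over a ring of six, giving an aminoborane.

The single change between the two structures is the aryl group on C4: a 4-bromophenyl group in the 4-bromophenyl member, a 3-cyanophenyl group in the 3-cyanophenyl member. The rest of the drawing is common to both. Each reactant bears a formal positive charge on N3 and a formal negative charge on B6. N3 carries a methyl group and is double-bonded to the methylene carbon C5, and it is also bonded to B6. Besides its two fluorine atoms, B6 holds the allyl unit through the methylene carbon C7. C7 is joined to C4, which is double-bonded to the terminal methylene carbon C8. The ring of the class runs through N3, B6, C7, C4, C8 and C5. In both reactions C8-C5 forms and C7-B6 breaks, while C4-C7 rises to a double bond and C8-C4 and N3-C5 each drop to a single bond. The aryl group sits directly on C4, the middle carbon of the allyl unit, which keeps its three neighbours and stands next to both C7 and C8. The bromine atom lies para and the cyano group meta to the ring carbon bonded to C4, further off from the reacting atoms. Each product is an uncharged aminoborane: N3 carries the methyl group, the difluoroboron unit and C5; C5 is bonded to C8, C8 is bonded to C4, and C4 is double-bonded to the terminal methylene carbon C7.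

Gaps of 1.0 kcal/mol or less are left uncalled; all barriers here come from one level, B3LYP-D3(BJ)/def2-SVP, in the gas phase; no structure is optimised anew for the other kind of energy: geometries and harmonic frequencies are those of B3LYP-D3(BJ)/def2-SVP; both members' barriers are counted from the reactant at its lowest located minimum; a free energy here means 298.15 K and an ideal gas at 1 atm for every molecule.

The 4-bromophenyl member's barrier stands at 3.6 kcal/mol and the 3-cyanophenyl member's at 4.7 kcal/mol in electronic energy: the two lie 1.1 kcal/mol apart, and the 4-bromophenyl member has the lower barrier.

In free energy one finds a barrier of 5.1 kcal/mol for the 4-bromophenyl member and of 6.4 kcal/mol for the 3-cyanophenyl member; the 4-bromophenyl member's is the lower by 1.3 kcal/mol.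

Going from electronic energy to free energy, the barrier of the 4-bromophenyl member moves by +1.5 kcal/mol, that of the 3-cyanophenyl member by +1.7 kcal/mol; taken as the 3-cyanophenyl member's barrier less the 4-bromophenyl member's, the gap is +1.1 kcal/mol in electronic energy and +1.3 kcal/mol in free energy, a move of 0.2 kcal/mol.

For the 182 pairs counted in this class, which 134 reactions make up, barriers move by 1.6 kcal/mol in the median, gaps by 0.3 kcal/mol, each taken without its sign; in eight of ten pairs the gap moves by 0.6 kcal/mol at most; 117 of the pairs have a gap that is called in electronic energy: in free energy the order is kept in 106 of these, turned round in none and too close to call in 11; the class's count takes in this pair too.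

With a further pair of the class in view, what the gap is in electronic energy serves as the estimate in free energy, and eight of ten stay within 0.6 kcal/mol of that; against a gap's 0.3 kcal/mol, a barrier's own median move is 1.6 kcal/mol: twice as much or more; the 0.6 kcal/mol comes from the spread of the gaps' moves and says nothing of the error of the harmonic treatment.

The gap of this pair moves by 0.2 kcal/mol, which lies within the 0.6 kcal/mol that covers eight cases of ten; and the order stands: the lower barrier is the 4-bromophenyl member's in electronic energy and in free energy.

How often such an estimate holds was counted on some computed cases of the class; for further cases it may hold less often.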